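`COC(=O)C[C:1]1=[CH:4][C@:9](C)([C:7](=O)OC)[CH:8]=[CH:2]1`

The molecule is built on a five-membered carbon ring. C9 is its one saturated ring atom: it carries a methyl group and an ester group, bonded through the carbonyl carbon C7. The ring neighbours of C9 are C4 and C8, and both stand in double bonds, C4 to C1 and C8 to C2. C1 bears a side chain, a methylene group that ends in a second ester group, while C2, C4 and C8 each carry one hydrogen. The reaction as drawn is `COC(=O)C[C:1]1=[CH:4][C@:9](C)([C:7](=O)OC)[CH:8]=[CH:2]1>>COC(=O)C[C:1]1=[CH:2][CH:8]=[C:9](C)[C@H:4]1[C:7](=O)OC`. The step drawn here, read from left to right, is a [1,5]-sigmatropic shift of an acyl group around a cyclopentadiene ring. The drawing fixes which bonds change. C7-C4 forms and C7-C9 breaks, so the ester group moves from C9 to the neighbouring ring atom C4. Around the ring, C9-C8 and C1-C2 rise to double bonds, and C4-C1 and C2-C8 drop to single bonds. C9 keeps its methyl group and becomes part of the diene, whereas C4 ends up saturated, with its hydrogen and the migrated ester group.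

How high is the saddle point between these two structures? Does its height remain one number when the kind of energy changes? And where does the step end relative to its start? Here, energies are given in electronic energy at ωB97M-V/def2-TZVP//B3LYP-D3(BJ)/def2-SVP in the gas phase, unless something else is named, and a barrier is counted from the reactant at its lowest located minimum. On that footing, the step has a barrier in electronic energy above the reactant at its lowest located minimum at ωB97M-V/def2-TZVP//B3LYP-D3(BJ)/def2-SVP in the gas phase that comes to 28.4 kcal/mol. Counting zero-point energy, the same saddle point gives a barrier in electronic energy with zero-point energy above the reactant at its lowest located minimum at ωB97M-V/def2-TZVP//B3LYP-D3(BJ)/def2-SVP in the gas phase that comes to 27.4 kcal/mol. Enthalpy comes next, with a barrier in enthalpy above the reactant at its lowest located minimum at ωB97M-V/def2-TZVP//B3LYP-D3(BJ)/def2-SVP in the gas phase that comes to 27.1 kcal/mol. The harmonic free energy brings a barrier in free energy (harmonic, 1 atm) above the reactant at its lowest located minimum at ωB97M-V/def2-TZVP//B3LYP-D3(BJ)/def2-SVP in the gas phase that comes to 29.7 kcal/mol. The treatment of low modes after Grimme gives each vibration an entropy between that of a harmonic oscillator and that of a free rotor, the closer to the rotor the softer the vibration, and leaves zero-point energy and enthalpy harmonic. That treatment yields a barrier in free energy (low modes after Grimme, 1 atm) above the reactant at its lowest located minimum at ωB97M-V/def2-TZVP//B3LYP-D3(BJ)/def2-SVP in the gas phase that comes to 28.4 kcal/mol. The standard state is the remaining choice. With the other standard state, the harmonic treatment gives a barrier in free energy (harmonic, 1 M) above the reactant at its lowest located minimum at ωB97M-V/def2-TZVP//B3LYP-D3(BJ)/def2-SVP in the gas phase that comes to 29.7 kcal/mol. The low-mode treatment in that state gives a barrier in free energy (low modes after Grimme, 1 M) above the reactant at its lowest located minimum at ωB97M-V/def2-TZVP//B3LYP-D3(BJ)/def2-SVP in the gas phase that comes to 28.4 kcal/mol.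

The step has a -4.5 kcal/mol reaction energy in electronic energy between the minima at the two ends of the path at ωB97M-V/def2-TZVP//B3LYP-D3(BJ)/def2-SVP in the gas phase. The calculation also shows a -7.1 kcal/mol reaction energy in electronic energy between the minima at the two ends of the path at B3LYP-D3(BJ)/def2-SVP in the gas phase.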